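Fluoro member: `CC/[CH:4]=[N+:5](/C)[O-:1].FC[C:7]#[CH:9]>>CC[C@@H:4]1[N:5](C)[O:1][C:7](CF)=[CH:9]1`

Difluoromethyl member: `CC/[CH:4]=[N+:5](/C)[O-:1].FC(F)C[C:7]#[CH:9]>>CC[C@H:4]1[N:5](C)[O:1][C:7](CC(F)F)=[CH:9]1`

Taken from left to right as drawn, the one reaction is a 1,3-dipolar cycloaddition of a nitrone to an alkyne and so is the other.

Both reactions share their nitrone, and on the left-hand side each pairs it with a terminal alkyne. In the nitrone, C4 carries an ethyl group and is double-bonded to N5; N5 carries a methyl group and the positive charge, and O1, bonded to N5, has the negative charge. In the alkyne, C9 is the end carbon with its hydrogen, and C7 is the inner carbon, with a methylene carbon attached. The right-hand side of each reaction is one molecule with a ring of five atoms: C4, N5, O1, C7 and C9. It has two bonds that the left-hand side lacks: C4-C9 and O1-C7. Of the bonds already there, C4-N5 drops to a single bond, and C9-C7, triple on the left, is a double bond on the right. The formal charges on N5 and O1 are gone. The one change between the members is the group on that methylene carbon: a fluorine atom in the fluoro member, a difluoromethyl group in the difluoromethyl member. On the left-hand side this group sits one carbon away from C7 of the alkyne; on the right-hand side it sits one carbon away from C7 of the ring, outside the ring.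

Either member's reaction energy is a difference between the separate, relaxed molecules of the two sides: right-hand side less left-hand side; lower means more negative or less positive, and a lower member is named only where the two differ by more than 1.0 kcal/mol; reactants and products keep the structures optimised at B3LYP-D3(BJ)/def2-SVP, at whichever level their energy is computed; gas phase and electronic energy are common to the four reaction energies.

The reaction energies at B3LYP/def2-SVP are -45.6 kcal/mol (the fluoro member) and -44.4 kcal/mol (the difluoromethyl member); the difference comes to 1.2 kcal/mol, and the lower value belongs to the fluoro member.

At B3LYP-D3(BJ)/def2-SVP the reaction energy of the fluoro member is -51.5 kcal/mol and that of the difluoromethyl member -51.5 kcal/mol; the two are the same to the tenth: too close to call.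

On paper, the difluoromethyl member's reaction forwards and the fluoro member's backwards add up to an exchange, whose energy is the difluoromethyl member's reaction energy less the fluoro member's.

On going from B3LYP/def2-SVP to B3LYP-D3(BJ)/def2-SVP the reaction energy of the fluoro member shifts by -5.9 kcal/mol, the one of the difluoromethyl member by -7.1 kcal/mol; with its sign, the difference is +1.2 kcal/mol before and 0.0 kcal/mol after the change, 1.2 kcal/mol apart.

For 301 pairs from 307 reactions of the class, a reaction energy shifts by 6.6 kcal/mol in the median, a difference by 0.6 kcal/mol (sizes only); eight in ten differences change by 1.3 kcal/mol at most; a lower member can be named at B3LYP/def2-SVP in 211 pairs: at B3LYP-D3(BJ)/def2-SVP the same member is lower in 178, the other in none, and the call is too close in 33; this pair was itself counted.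

On a further pair from this class, take the difference at B3LYP-D3(BJ)/def2-SVP to be its value at B3LYP/def2-SVP: within 1.3 kcal/mol of that value eight times out of ten; in 178 of the 211 ranked pairs the lower member stays the same; the 0.6 kcal/mol of a difference compares with 6.6 kcal/mol for a reaction energy on its own: at least double; what is measured is the change of level, not the error of either level.

In this pair the difference changes by 1.2 kcal/mol, within the rule's 1.3 kcal/mol; the ranking that can be given at B3LYP/def2-SVP, with the fluoro member lower, is too close to call at B3LYP-D3(BJ)/def2-SVP.

How often such an estimate holds was counted on some computed cases of the class; for further cases it may hold less often.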